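The 4-fluorophenyl member: `CO[C:8](=[O:9])[CH-:1][N+:4]#[C:7]c1ccc(F)cc1>>CO[c:8]1[o:9][c:7](-c2ccc(F)cc2)[n:4][cH:1]1`

The propyl member: `CCC[C:7]#[N+:4][CH-:1][C:8](OC)=[O:9]>>CCC[c:7]1[n:4][cH:1][c:8](OC)[o:9]1`

The two reactions drawn here belong to one class: read from left to right, each is a ring closure of a C-acyl nitrile ylide to an oxazole.

One change between the two: the group on C7, a 4-fluorophenyl ring in the 4-fluorophenyl member and a propyl chain in the propyl member. Everything else is drawn alike. Each reactant is a nitrile ylide carrying a methyl ester. C7 is triple-bonded to N4, N4 has the formal positive charge and is bonded to C1, and C1 has one hydrogen and the formal negative charge. C1 is also bonded to the ester carbon C8, which holds the carbonyl oxygen O9 and a methoxy group. In both members one bond forms, C7-O9, and no bond breaks. That closes a five-membered ring of O9, C7, N4, C1 and C8. C8-O9 drops to a single bond. C1-C8 rises to a double bond. C7-N4 goes from triple to double. The changed group sits directly on C7, an atom that gains a bond, and its own bonds are drawn the same on both sides. Each product is a neutral oxazole, with the methoxy group on C8 and the hydrogen on C1, and C7 stands between O9 and N4 in the ring.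

The kind of energy and the level stay the same throughout: electronic energy, at B3LYP-D3(BJ)/def2-SVP; no structure is optimised anew in the solvent model: the geometries are the gas-phase ones; a gap is called only where it is larger than 1.0 kcal/mol; a barrier means, for both members, the height above the reactant at its lowest located minimum. The barriers in the gas phase are 7.1 kcal/mol for the 4-fluorophenyl member and 8.9 kcal/mol for the propyl member, a gap of 1.8 kcal/mol with the 4-fluorophenyl member as the lower. For the 4-fluorophenyl member the barrier in a conductor-like polarizable continuum model of acetonitrile is 9.3 kcal/mol, for the propyl member it is 10.1 kcal/mol; the gap, 0.8 kcal/mol, is too close to call. The 4-fluorophenyl member's barrier moves by +2.2 kcal/mol from the gas phase to the conductor-like model of acetonitrile, the propyl member's by +1.2 kcal/mol: the gap (the propyl member's barrier less the 4-fluorophenyl member's) goes from +1.8 kcal/mol to +0.8 kcal/mol and so moves by 1.0 kcal/mol. For the 39 pairs counted in this class, which 40 reactions make up, a single barrier moves by a median of 1.4 kcal/mol, the gap of a pair by a median of 0.5 kcal/mol, signs left aside; eight of ten gaps stay within 1.1 kcal/mol; among the 22 pairs with a called gap in the gas phase the order is the same in the conductor-like model of acetonitrile for 14, the other way round for none and too close to call for 8; this pair is among those counted. For a further pair of this class, the gap in the conductor-like model of acetonitrile is usually found within 1.1 kcal/mol of the gap in the gas phase; against a gap's 0.5 kcal/mol, a barrier's own median move is 1.4 kcal/mol: twice as much or more; how true the continuum model is lies outside these numbers. Worked on this pair: a move of 1.0 kcal/mol, within the allowance of 1.1 kcal/mol; the pair's order, called in the gas phase, comes too close to call in the conductor-like model of acetonitrile.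

How often such an estimate holds was counted on some computed cases of the class; for further cases it may hold less often.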